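A: Start with the rings. `[CH2:2](N1CCN(c2c(OC)cccc2)CC1)[c:7]1[n:3](-[c:4]2[cH:5]ccc[c:1]2-[c:8]2cccc[cH:6]2)[cH:9]cc1`, case A, has a pyrrole ring whose nitrogen, N3, is bonded directly to C4 of a benzene ring. That benzene ring also carries a phenyl group, and the pyrrole ring carries a methylene bridge to a piperazine ring, whose far nitrogen holds a methoxyphenyl group.

B: Mine is `O(C)c1c(c[cH:22][c:17]([c:20]1[OH:14])-[c:19]1[n:15](nc(-c2ccccc2)[cH:16]1)[CH2:12]C[OH:18])OC`, case B. Here a pyrazole ring joins a benzene ring through C19-C17, carbon to carbon. The pyrazole ring carries a phenyl group and, on N15, a hydroxyethyl chain. The benzene ring carries a hydroxy group and two methoxy groups next to each other.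

A: The step, each time, is a turn about the bond that joins two aromatic rings, through the plane.

B: At the axis, both drawings put a five-membered ring on a six-membered ring through a single bond. The difference lies in the atom on the five-membered side, a ring nitrogen in case A and a ring carbon in case B. In case A, N3 stands between C7 and C9, and C4 stands between C1 and C5. In case B, C19 stands between N15 and C16, and N15 has a second ring nitrogen as its neighbour.

A: All our numbers share one origin. OrbMol v2 (a neural network potential) produced both geometries and energies.

B: What flanks the axis of case A?

A: Of the four atoms beside the axis of case A, C7 bears a methylene carbon, C9 bears a hydrogen, C1 bears an aryl ring and C5 bears a hydrogen. Going through the plane brings C7 of case A past C5 and C9 past C1.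

B: Then the energies. Gas-phase electronic energy is meant, counted from the starting form.

A: The path crosses a saddle point 14.8 kcal/mol above the start for case A.

B: Each barrier comes from one starting conformer only.

A: The end of case A lies 1.0 kcal/mol above the start. That leaves a barrier of 13.8 kcal/mol for the way back of case A.

B: And the geometry along the way?

A: The twist of one ring against the other of case A goes from about 65° before the turn to 2° at the saddle point and to about 65° after the turn. At the saddle point the torsion angle C7-N3-C4-C1 of case A comes to -178°. Before the turn N3-C4 of case A is 1.42 Å, at the transition state 1.44 Å, after the turn 1.43 Å. The angle C9-N3-C4 of case A goes from 125° before the turn to 124° at the transition state and to 124° after the turn.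

B: Now the labels on the edges: H2 sits on the methylene carbon at C7, H5 on C5, H9 on C9, and C8 is the phenyl carbon bonded to C1.

A: On the edge where C7 of case A faces C5, the closest contact at the saddle point is H2···H5 at 1.94 Å. On the edge where C9 of case A faces C1, the closest contact at the transition state is H9···C8 at 2.17 Å.

B: Does the phenyl group stay still?

A: A turn about C1-C8 of case A comes with the motion.

B: One transition state was located per molecule, and more may exist.

A: Turn to the other drawing. What stands beside its axis?

B: Of the four atoms beside the axis of case B, C16 bears a hydrogen, N15 bears a methylene carbon, C22 bears a hydrogen and C20 bears a hydroxy group. At the transition state N15 of case B faces C22 and C16 faces C20.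

A: The potential mimics ωB97M-V in def2-TZVPD.

B: The computation shows a climb of 8.5 kcal/mol to the saddle point for case B. The step of case B ends 1.5 kcal/mol above its start. Its end sits beneath a barrier of 7.0 kcal/mol for the way back of case B.

A: The twist of one ring against the other of case B is about 85° before the turn, 5° in the transition structure and about 55° after the turn. At the saddle point the torsion angle N15-C19-C17-C20 of case B comes to 175°. C19-C17 of case B moves from 1.48 Å through 1.48 Å at the saddle point to 1.47 Å. At the transition state the angle C19-C17-C20 of case B comes to 121°; it is 120° before the turn and 120° after the turn.

B: On these edges, H12 sits on the methylene carbon at N15, H22 on C22, H16 on C16, and O14 is the oxygen of the hydroxy group on C20.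

A: On the edge where N15 of case B faces C22, the closest contact at the transition state is H12···H22 at 1.79 Å. Where C16 of case B passes C20, H16···O14 closes to 2.15 Å in the transition structure.

B: H18 is the hydroxy hydrogen at the end of the chain on N15. Where does it go relative to O14?

A: Before the turn the contact H18···O14 of case B is 2.1 Å, at the saddle point 4.6 Å, after the turn 6.0 Å.

B: Set the two side by side. From case B to case A the barrier goes up by 6.3 kcal/mol.

A: Look back at the drawings, with the piperazine ring on one and the phenyl group on the pyrazole ring of the other. The molecules differ in more than the groups next to the axis.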